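What can be said about the barrier of a hydrogen shift before anything is computed for the molecule itself? The drawings come first, and they already tell which atoms have to move.

The reactant is `C#C[CH2:5][NH:6][CH:9]=O`. C5 is a methylene carbon that stands between a terminal alkyne and the nitrogen N6, and N6 carries one hydrogen and the formyl carbon C9. The product is `C#C[CH-:5][NH2+:6][CH:9]=O`. Here C5 bears a formal negative charge and N6 a formal positive one, and N6 now holds two hydrogens.

Which bonds must change to get from one drawing to the other? H5 leaves its carbon and arrives at the neighbouring nitrogen. C5-H5 breaks and N6-H5 forms. C5 and N6 are bonded to one another, so the reacting atoms C5, H5 and N6 close a ring of three atoms at the transition state.

How high is the climb for this shift? For what comes next, the level is ωB97M-V/def2-TZVP//B3LYP-D3(BJ)/def2-SVP in the gas phase and the energies are given in electronic energy, unless something else is named; a barrier is counted from the minimum at the reactant end of the path. For this molecule the path leads over a barrier of 88.1 kcal/mol in electronic energy above the minimum at the reactant end of the path at ωB97M-V/def2-TZVP//B3LYP-D3(BJ)/def2-SVP in the gas phase.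

Where does the path end, once H5 has arrived at N6? The calculation finds a reaction energy of 77.0 kcal/mol in electronic energy between the minima at the two ends of the path at ωB97M-V/def2-TZVP//B3LYP-D3(BJ)/def2-SVP in the gas phase. As for the place of the top along the way, the saddle point is late.

Now back to the opening question. To which group of reactions does this shift belong, and over which reactions are that group's numbers counted?

The members of the class share this much: N6-H5 forms, C5-H5 breaks, and C9-N6 changes its bond order, from one reactant molecule, in the data set of Grambow, Pattanaik and Green, computed anew at B3LYP-D3(BJ)/def2-SVP. Nothing else is shared by rule. The numbers of the class are counted over 52 of the reactions of this class from the data set of Grambow, Pattanaik and Green that we have computed anew, drawn by lot, each with a path of our own that joins its two ends.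

What height does that group offer as a starting value? Its anchor is a median barrier of the class of 75.6 kcal/mol in electronic energy above the minimum at the reactant end of the path.

What does the card then say for the present molecule, when this reaction is kept out of the count? In the comparison with the computed value, the class card's estimate of 75.5 kcal/mol for the barrier in electronic energy above the minimum at the reactant end of the path at ωB97M-V/def2-TZVP//B3LYP-D3(BJ)/def2-SVP in the gas phase, made without this reaction, came out 12.6 kcal/mol too low.

How good is such an estimate across the counted reactions? The test by leaving out yields a mean absolute error of 7.1 kcal/mol for the card's own estimate of the barrier in electronic energy (the median of the other members), each member left out in turn. In the same test, for 25% of the members the left-out estimate lies within two kcal/mol of the calculated barrier.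

The lengths remain. How long are the two changing bonds at the saddle points of the group? For the forming bond the count returns a median N6-H5 length of 1.18 Å at the transition states of the class and a 90th-percentile N6-H5 length of 1.27 Å. For the breaking bond it returns a median C5-H5 length of 1.39 Å and a 90th-percentile C5-H5 length of 1.60 Å.

What do these values give for the present molecule? For the bond to nitrogen, the class card's estimate of 1.19 Å for N6-H5 at the transition state, made without this reaction, came out 0.10 Å too long. For the bond to carbon, the class card's estimate of 1.39 Å for C5-H5 at the transition state, made without this reaction, came out 0.21 Å too short.

And what does this reaction's own saddle point look like? The optimised structure has lengths of 1.09 Å for N6-H5 and 1.60 Å for C5-H5 at the transition state.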